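Two bonds have to be broken in `C[N:8]1[C:1](=[O:6])[C:3](=O)[CH:2]=[C:9]1c1c(F)c(F)c(F)c(F)c1F>>C/[N:8]=[C:9](\c1c(F)c(F)c(F)c(F)c1F)[CH:2]=[C:3]=O.[C-:1]#[O+:6]`, N8-C1 and C1-C3, and the bonds to be made are the new multiple bonds N8-C9, C3-C2 and C1-O6. As drawn, from left to right, this step is a loss of carbon monoxide from a pyrrole-2,3-dione to an imidoylketene.

The reactant is a neutral molecule built on a five-membered ring. The atoms of that ring, in order, are N8, C1, C3, C2 and C9. N8 bears a methyl group and is bonded to both C1 and C9. C1 carries the carbonyl oxygen O6. C3, its neighbour in the ring, carries a second carbonyl oxygen that has no label, and C1-C3 joins these two carbonyl carbons directly. C2 bears one hydrogen and is double-bonded to C9 through C2-C9. C9 also bears a pentafluorophenyl group, whose ring takes no part in the bond changes.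

The step removes C1 and O6 from the ring as one unit: N8-C1 breaks and C1-C3 breaks, which severs both ring bonds at C1. The remaining atoms N8, C9, C2 and C3 form an open chain. In that chain N8-C9 rises to a double bond, giving an imine in which N8 now bears the methyl group and one double bond. C2-C9 drops to a single bond, and C3-C2 rises to a double bond. C3 is now the central carbon of a ketene unit, still bearing its unlabelled oxygen. The departing C1 and O6 are carbon monoxide, drawn with a triple bond, a formal negative charge on C1 and a formal positive charge on O6.

The geometries come from B3LYP-D3(BJ)/def2-SVP; the barriers, electronic energies in the gas phase, count from the reactant at its lowest located minimum. The barrier of this step: 43.9 kcal/mol at B3LYP/def2-SVP; 43.7 kcal/mol at B3LYP-D3(BJ)/def2-SVP; the move, -0.2 kcal/mol. Eight of ten of the 125 steps of its class computed alike show a move between -1.1 kcal/mol and -0.2 kcal/mol, with a median of -0.6 kcal/mol: this step lies at the upper edge of that span. A next step of this class computed alike: its barrier at B3LYP/def2-SVP plus the class's median, give or take 0.5 kcal/mol, is what to expect at B3LYP-D3(BJ)/def2-SVP: it held in eight of ten or more of these steps. For this step too the sum came within the allowance: 43.3 kcal/mol, 0.4 kcal/mol from its barrier at B3LYP-D3(BJ)/def2-SVP; taken as it is, the barrier at B3LYP/def2-SVP misses that at B3LYP-D3(BJ)/def2-SVP by 0.2 kcal/mol; this step is itself among the 125 steps counted.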